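`COC(=O)[N-:5][N+:6](C)=[CH2:9].c1cc([C:3]#[CH:4])ccn1>>COC(=O)[N:5]1[N:6](C)[CH2:9][CH:4]=[C:3]1c1ccncc1`

`C[N+:6](=[CH2:9])[N-:5]C(=O)C(F)(F)F.c1cc([C:3]#[CH:4])ccn1>>C[N:6]1[CH2:9][CH:4]=[C:3](c2ccncc2)[N:5]1C(=O)C(F)(F)F`

Read from left to right, both reactions drawn here are of one class: each is a 1,3-dipolar cycloaddition of an azomethine imine to an alkyne.

Same in both the methoxy member and the trifluoromethyl member: the alkyne partner, a pyridine ring with a terminal alkyne on the ring carbon across from the ring nitrogen. C3 is the alkyne carbon attached to the ring, and C4 is the terminal carbon, which carries a hydrogen. The core of the dipole is also shared. C9 is a methylene end, double-bonded to N6. N6 carries a methyl group and a formal positive charge. N5, bonded to N6, carries a formal negative charge and a carbonyl group.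

Two bonds form in each reaction: C9-C4 and N5-C3. No bond breaks. C9-N6 drops to a single bond, and C4-C3 drops to a double bond.

The one change sits on the carbonyl carbon attached to N5: a methoxy group in the methoxy member, a trifluoromethyl group in the trifluoromethyl member. N5 gains a bond and the carbonyl carbon gains none, so the changed group stands one atom out from a reacting atom, on that atom's neighbour.

Each product is neutral and holds a five-membered ring with two adjacent nitrogens and one carbon-carbon double bond. Going round the ring: N5, N6, C9, C4, C3. The pyridine ring stays on C3, the hydrogen on C4, the methyl group on N6 and the carbonyl group on N5.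

The two barriers have one kind of zero: the separated molecules; gaps of 1.0 kcal/mol or less are left uncalled; each structure is the one optimised at B3LYP-D3(BJ)/def2-SVP, whatever the level of its energy; the kind of energy and the medium stay the same throughout: electronic energy, in the gas phase.

The methoxy member's barrier stands at 7.0 kcal/mol and the trifluoromethyl member's at 11.2 kcal/mol at M06-2X/def2-TZVP; the gap is 4.2 kcal/mol, and the lower barrier is the methoxy member's.

The barriers at ωB97M-V/def2-TZVP are 5.6 kcal/mol for the methoxy member and 10.7 kcal/mol for the trifluoromethyl member; the methoxy member's is the lower by 5.1 kcal/mol.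

The methoxy member's barrier moves by -1.4 kcal/mol from M06-2X/def2-TZVP to ωB97M-V/def2-TZVP, the trifluoromethyl member's by -0.5 kcal/mol; the gap between the two, counted as the trifluoromethyl member's barrier less the methoxy member's, changes from +4.2 kcal/mol to +5.1 kcal/mol, by 0.9 kcal/mol.

With 79 pairs of 92 reactions of this class counted, barriers move by 0.9 kcal/mol in the median, gaps by 0.2 kcal/mol, each taken without its sign; in eight of ten pairs the gap moves by 0.3 kcal/mol at most; of the 59 pairs whose gap is called at M06-2X/def2-TZVP, the order is kept at ωB97M-V/def2-TZVP by 59, turned round by none and too close to call for none; this pair is among those counted.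

If a further pair of this class is in question, the gap at ωB97M-V/def2-TZVP is usually found within 0.3 kcal/mol of the gap at M06-2X/def2-TZVP; the barriers themselves move at least twice as far: 0.9 kcal/mol in the median against 0.2 kcal/mol; these numbers are on the change of level alone, not on how true either level is.

This pair's gap moves by 0.9 kcal/mol, beyond the 0.3 kcal/mol that eight of ten keep; the pair's order holds: the methoxy member has the lower barrier at M06-2X/def2-TZVP and at ωB97M-V/def2-TZVP.

How often such an estimate holds was counted on some computed cases of the class; for further cases it may hold less often.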